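Look at the reactant with me: `[H]/N=[C:7](/C)[CH2:6][NH:3][NH2:9]`. You see an imine carbon, C7, carrying a methyl group and a methylene carbon, C6. C6 is bonded to N3, N3 to N9, and N9 holds the hydrogen H9. Now look at the two products, `[H]/[N:9]=[NH+:3]/[CH2-:6]` and `[H]/N=[CH:7]/C`. What has to happen to get there? C6-C7 breaks, and the molecule comes apart into two fragments. N9-H9 breaks as well, and C7-H9 forms, so the hydrogen ends on the imine carbon. In the drawing of the fragment that keeps both nitrogen atoms, N3-N9 rises to a double bond, N3 bears a positive formal charge and C6 a negative one. Count the reacting atoms round: C7, C6, N3, N9, H9. At the transition state they form a ring of five atoms.

How high is the barrier for such an event? Before you compute anything for the case itself, you can ask a set of related reactions. What makes them a class, and which reactions are counted?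

The class is defined by the bonds that form, break and change their bond order (C7-H9 forms, C6-C7 and N9-H9 break, and C6-N3 and N3-N9 change their bond order), by one reactant molecule and by the RGD1 data set, computed anew at B3LYP-D3(BJ)/def2-SVP; nothing else is shared by rule. The numbers of the class are counted over 30 of the reactions of this class from the RGD1 data set that we have computed anew, each with a path of our own that joins its two ends.

You need a convention for the energies: what follows is electronic energy at ωB97M-V/def2-TZVP on geometries from B3LYP-D3(BJ)/def2-SVP in the gas phase wherever nothing else is named, with each barrier counted from the minimum at the reactant end of the path. The anchor you take from the class is a median barrier of the class of 74.1 kcal/mol in electronic energy above the minimum at the reactant end of the path. Towards the bottom of the spread you find a 10th-percentile barrier of the class of 63.9 kcal/mol. For the energy between the two ends of the path, the class shows a median reaction energy of the class of 33.6 kcal/mol in electronic energy.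

What does the card say for our reaction, and how did that turn out? Here the class card's estimate of 74.3 kcal/mol for the barrier in electronic energy above the minimum at the reactant end of the path at ωB97M-V/def2-TZVP//B3LYP-D3(BJ)/def2-SVP in the gas phase, made without this reaction, came out 4.1 kcal/mol too high. How reliable is such a card? Testing it on its own members yields a mean absolute error of 8.5 kcal/mol for the card's own estimate of the barrier in electronic energy (the median of the other members), each member left out in turn. Counted another way, for 13% of the members the left-out estimate lies within two kcal/mol of the calculated barrier.

Now to the reaction's own numbers. For the step you drew above, the calculation finds a barrier of 70.2 kcal/mol in electronic energy above the minimum at the reactant end of the path at ωB97M-V/def2-TZVP//B3LYP-D3(BJ)/def2-SVP in the gas phase. And where do the fragments end up? The same path has a reaction energy of 37.4 kcal/mol in electronic energy between the minima at the two ends of the path at ωB97M-V/def2-TZVP//B3LYP-D3(BJ)/def2-SVP in the gas phase.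

The lengths remain. Where do the transferring hydrogen's two bonds sit in the class? The card holds a 90th-percentile C7-H9 length of 1.51 Å at the transition states of the class and a 10th-percentile N9-H9 length of 1.21 Å. Take the three bonds of our case one at a time. For the new bond to hydrogen, the class card's estimate of 1.44 Å for C7-H9 at the transition state, made without this reaction, came out 0.11 Å too long. For the carbon-carbon bond, the class card's estimate of 2.46 Å for C6-C7 at the transition state, made without this reaction, came out 0.32 Å too long. For the nitrogen end of the transfer, the class card's estimate of 1.26 Å for N9-H9 at the transition state, made without this reaction, came out 0.13 Å too short. The optimised saddle point itself has lengths of 1.33 Å for C7-H9 and 2.14 Å for C6-C7 and 1.39 Å for N9-H9 at the transition state.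

How far have these bonds changed there? One definition is needed: by bond order is meant the Wiberg bond order in the IAO basis, at B3LYP-D3(BJ)/def2-SVP. By that measure C6-C7 and C7-H9 are about equally far along at the transition state, and C6-C7 and N9-H9 are about equally far along at the transition state. As for its place on the path, this is a central transition state.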